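`Clc1cccc([C@@H:9]([F:5])[CH2:2][SiH3:4])c1`

Look at what sits on the reacting atoms. C9 carries F5, one hydrogen and a benzene ring with a chlorine in the meta position, and its neighbour C2 is a methylene group that carries the silyl group on Si4. Here is the reaction as drawn: `Clc1cccc([C@@H:9]([F:5])[CH2:2][SiH3:4])c1>>[F:5][SiH3:4].Clc1cccc([CH:9]=[CH2:2])c1`. Si4-F5 forms, Si4-C2 breaks, C9-F5 breaks, and C2-C9 rises to a double bond. As drawn, from left to right, this step is a four-centre beta-elimination of a 2-substituted ethylsilane.

What should you expect from these structures? With no base around, F5 would have to bridge from C9 to Si4. The forecaster reasoned that the silyl group and the ring would both assist ionisation of C9-F5. The forecaster thought that silicon would take on an extra ligand and that its affinity for fluorine would pull F5 across. Si4-C2 should stay intact during that swing, and silicon should release C2 only at the end. So C9-F5 was expected to change earlier than Si4-C2, and the path was expected to run in two stages through one transition state. The transition state should lie roughly midway. The forecaster judged that the new silicon-fluorine bond would pull the barrier down, but it reasoned that breaking the carbon-fluorine bond should still be costly.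

Now follow the path, with one convention in mind: energies are given in electronic energy at B3LYP-D3(BJ)/def2-SVP in the gas phase and a barrier is counted from the minimum at the reactant end of the path, unless something else is named. One more convention: the bond orders are of Wiberg's kind, in the IAO basis. Put your eye on Si4-F5, Si4-C2 and C9-F5: Once 3% of the stretch of the path in which the bonds change lies behind, the electronic energy at B3LYP-D3(BJ)/def2-SVP in the gas phase has come to 6.8 kcal/mol above the minimum at the reactant end of the path; Si4-F5 measures 2.47 Å (bond order 0.06), Si4-C2 measures 1.91 Å (0.89), C9-F5 measures 1.43 Å (0.81).

Where does the transition state lie? 52% of the stretch of the path in which the bonds change lies before the transition state. The blind forecast that the transition state would be central holds: the three forming and breaking bonds have made 50% of their change in bond order at the transition state, on average: by that measure (under 40% early, over 60% late) it is central; where it lies on the way, in per cent of the stretch, is another measure.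

Do the bonds change together or one after the other? The blind forecast that C9-F5 would change before Si4-C2 along the path holds: along the path C9-F5 changes before Si4-C2. Put numbers on C9-F5 and Si4-C2: C9-F5 reaches half of its change at 44% of the stretch of the path in which the bonds change, and Si4-C2 reaches half of its change at 60% of that stretch. Now compare the two at the top of the climb: at the transition state, Si4-C2 is less advanced than C9-F5.

How many stages does the path have? The blind forecast that the path would run in two stages does not hold: the path has a single stage.

How high is the barrier? The calculation gives a 30.1 kcal/mol barrier in electronic energy above the minimum at the reactant end of the path at ωB97M-V/def2-TZVP//B3LYP-D3(BJ)/def2-SVP in the gas phase. Beside it stands a 32.0 kcal/mol barrier in electronic energy above the minimum at the reactant end of the path at B3LYP-D3(BJ)/def2-SVP in the gas phase. The blind forecast of 28.0 kcal/mol for the barrier in electronic energy above the minimum at the reactant end of the path at B3LYP-D3(BJ)/def2-SVP in the gas phase turned out 4.0 kcal/mol too low.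

Now look at Si4-C2 and C9-F5 once more: once 75% of the stretch of the path in which the bonds change lies behind, the electronic energy at B3LYP-D3(BJ)/def2-SVP in the gas phase has come to 21.6 kcal/mol above the minimum at the reactant end of the path; Si4-F5 measures 1.72 Å (bond order 0.56), Si4-C2 measures 2.30 Å (0.28), C9-F5 measures 2.21 Å (0.06). At 75% of that stretch the path is not yet at its end: the energy there lies 37.0 kcal/mol above the minimum at the product end of the path. The whole step comes to a -15.4 kcal/mol reaction energy in electronic energy between the minima at the two ends of the path at B3LYP-D3(BJ)/def2-SVP in the gas phase.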